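`C[C:6]([CH3:3])=[C:5](C)[CH-:2][N+:1]#[C:7]c1cccc(C#N)c1`

Two bonds to hold on to: H3-C3 and H3-C7. Let us write the step on the board as drawn, `C[C:6]([CH3:3])=[C:5](C)[CH-:2][N+:1]#[C:7]c1cccc(C#N)c1>>C[C:6](=[CH2:3])/[C:5](C)=[CH:2]\[N:1]=[CH:7]\c1cccc(C#N)c1`. H3-C3 breaks and H3-C7 forms, as H3 passes from the methyl carbon C3 on C6 over to C7, the carbon bound to N1. Along the chain, C3-C6 rises to a double bond, C6-C5 drops to a single bond and C5-C2 rises to a double bond. The reactant carries a formal minus charge on C2 and a formal plus charge on N1, and the product we have drawn carries neither.

Now the one change we want to look at. The reactant on the board is `C[C:6]([CH3:3])=[C:5](C)[CH-:2][N+:1]#[C:7]c1cccc(C#N)c1`, with a 3-cyanophenyl group on C7. Beside it we write `C[C:6]([CH3:3])=[C:5](C)[CH-:2][N+:1]#[C:7]C#N`, with a cyano group in that place. The rest of the two molecules is identical. The varied group sits directly on C7, an atom that gains a bond in this step, and the 3-cyanophenyl group puts a benzene ring between C7 and its cyano group.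

We have three questions, then. What does that swap do to the barrier? How far has each of the two bonds to H3 come at the transition state? And where does each step end?

Before we write an energy down, we agree on terms: here the level is ωB97M-V/def2-TZVP//B3LYP-D3(BJ)/def2-SVP in the gas phase, energies are told in electronic energy and a barrier is measured from the reactant at its lowest located minimum, save where something else is named. Taking the barrier to begin with, from the cyano member to the 3-cyanophenyl member the barrier in electronic energy above the reactant at its lowest located minimum at ωB97M-V/def2-TZVP//B3LYP-D3(BJ)/def2-SVP in the gas phase goes down by 1.8 kcal/mol, from 16.6 kcal/mol to 14.8 kcal/mol.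

Now the transition state of each member. The group stands on C7, and the bond to ask about is H3-C7, then H3-C3, the bond that H3 leaves. To talk about how far a bond has come we need a measure: by bond order is meant the Wiberg bond order in the IAO basis, at B3LYP-D3(BJ)/def2-SVP. Does one of the two bonds run ahead of the other at either saddle point? In the calculation, H3-C3 and H3-C7 are about equally far along at the transition state of the cyano member, and H3-C3 and H3-C7 are about equally far along at the transition state of the 3-cyanophenyl member. Setting the members side by side, the two members are about the same in the mean share of their change in bond order that the two forming and breaking bonds have made, the share of its change in bond order that H3-C7 has made, the share of its change in bond order that H3-C3 has made and the synchronicity, all at the transition state.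

Where does each step end? For the two products, the reaction energy in electronic energy between the reactant and the product, each at its lowest located minimum at ωB97M-V/def2-TZVP//B3LYP-D3(BJ)/def2-SVP in the gas phase for the 3-cyanophenyl member, -28.2 kcal/mol, is lower than that for the cyano member, -24.3 kcal/mol.

One line remains for the board, the two barriers again at the level of the geometries: the barrier in electronic energy above the reactant at its lowest located minimum at B3LYP-D3(BJ)/def2-SVP in the gas phase for the cyano member, 13.9 kcal/mol, is higher than that for the 3-cyanophenyl member, 11.6 kcal/mol.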